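`Fc1c(F)c(F)c([C:8]([CH:4]=[C:10]=[O:7])=[O:6])c(F)c1F.C[C:3]#[CH:2]>>C[c:3]1[c:10](=[O:7])[cH:4][c:8](-c2c(F)c(F)c(F)c(F)c2F)[o:6][cH:2]1`

`C1CCC([C:8]([CH:4]=[C:10]=[O:7])=[O:6])C1.C[C:3]#[CH:2]>>C[c:3]1[c:10](=[O:7])[cH:4][c:8](C2CCCC2)[o:6][cH:2]1`

Each of the two reactions drawn here, read from left to right, is a [4+2] cycloaddition of an alpha-oxoketene with an alkyne to a 4H-pyran-4-one.

The pentafluorophenyl member and the cyclopentyl member share one alkyne, propyne, and one reacting framework in the other partner. In propyne, C3 carries the methyl group and C2 carries a hydrogen, with a triple bond C2-C3 between them. The other partner in each case is a ketene: O7 is double-bonded to C10, C10 is double-bonded to C4, C4 carries a hydrogen, and C4 is joined to the carbonyl carbon C8, which bears O6. Two bonds form: O6-C2 joins the carbonyl oxygen to the hydrogen-bearing alkyne carbon, and C10-C3 joins the central ketene carbon to the methyl-bearing alkyne carbon. No link between atoms is broken. C2-C3 ends as a double bond. C4-C10 drops to a single bond, O6-C8 drops to a single bond, and C8-C4 rises to a double bond. The one group that is changed stands on C8: the pentafluorophenyl member has a six-membered carbon ring with five fluorine atoms there, and the cyclopentyl member has a saturated five-membered carbon ring. C8 takes part in neither new bond; it is bonded directly to O6, an atom that gains one. Each product holds a six-membered ring with one oxygen in it. Its atoms run O6, C2, C3, C10, C4, C8; O7 stands on C10 as the ketone oxygen, the methyl group on C3 and the varied group on C8.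

The numbers compared are barriers at B3LYP-D3(BJ)/def2-SVP in the gas phase; a gap is called only where it is larger than 1.0 kcal/mol; both members' barriers are counted from the separated molecules; no structure is optimised anew for the other kind of energy: geometries and harmonic frequencies are those of B3LYP-D3(BJ)/def2-SVP; the free energies are for 298.15 K, each molecule taken as an ideal gas at 1 atm; the free energy, unlike the electronic energy, counts that two separate molecules give up free motion to reach one saddle point.

The pentafluorophenyl member's barrier stands at 15.6 kcal/mol and the cyclopentyl member's at 18.1 kcal/mol in electronic energy, a gap of 2.5 kcal/mol with the pentafluorophenyl member as the lower.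

In free energy the barrier is 27.9 kcal/mol for the pentafluorophenyl member and 30.5 kcal/mol for the cyclopentyl member; between the two lies a gap of 2.6 kcal/mol, the pentafluorophenyl member being the lower.

The change from electronic energy to free energy moves the pentafluorophenyl member's barrier by +12.3 kcal/mol and the cyclopentyl member's by +12.4 kcal/mol; with its sign, as the cyclopentyl member's barrier less the pentafluorophenyl member's, the gap reads +2.5 kcal/mol and then +2.6 kcal/mol: a move of 0.1 kcal/mol.

Among 299 counted pairs that 216 reactions of the class form, the median size of a barrier's move is 12.7 kcal/mol, that of a gap's move 0.5 kcal/mol; 0.8 kcal/mol or less is the move of eight gaps in ten; where the gap is called in electronic energy, in 196 pairs, the order holds in free energy in 170, turns in none and is too close to call in 26; this pair is among those counted.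

Should a further pair of this class come up, take the gap in electronic energy as the estimate of the gap in free energy, usually to within 0.8 kcal/mol; against a gap's 0.5 kcal/mol, a barrier's own median move is 12.7 kcal/mol: twice as much or more; these numbers are on the change of the kind of energy alone, not on how true the harmonic treatment is.

For this pair the gap's move is 0.1 kcal/mol: within the 0.8 kcal/mol that covers eight cases of ten; and the order stands: the lower barrier is the pentafluorophenyl member's in electronic energy and in free energy.

How often such an estimate holds was counted on some computed cases of the class; for further cases it may hold less often.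

B3LYP-D3(BJ)/def2-SVP puts the electronic barriers too low: on the same geometries ωB97M-V/def2-TZVP gives 23.4 kcal/mol for the pentafluorophenyl member and 25.8 kcal/mol for the cyclopentyl member.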